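In `CC/[N:3]=[C:5](\C)[N:8](C)[C:6](=O)C(C)C>>CC[N:3](/[C:5](C)=[N:8]/C)[C:6](=O)C(C)C`, the bond C6-N3 has to be made and the bond C6-N8 has to be broken. As drawn, from left to right, this step is a 1,3-shift of an acyl group between the two nitrogens of an amidine.

What is the reactant? It is an uncharged open chain, and neither molecule as drawn holds a ring. Its centre is C5, which carries a methyl group and is joined to both nitrogens: to N3 by a double bond and to N8 by a single bond.

What stands on the two nitrogens? N3 carries an ethyl group and has no further substituent beyond C5. N8 has three single bonds: one to C5, one to a methyl group and one to the acyl carbon C6.

What does C6 carry? It has a double bond to the carbonyl oxygen and a single bond to an isopropyl group. Both stay on C6 through the step, and neither is on the list of bonds that change.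

Which other bonds have to change? The new bond at N3 and the loss of the bond at N8 leave the amidine with its two bond types exchanged. N8-C5 rises to a double bond, and C5-N3 drops to a single bond. C5 stays joined to both nitrogens and keeps its methyl group.

What is new in the product, `CC[N:3]([C:6](=O)C(C)C)/[C:5](C)=[N:8]/C`? The new bond is C6-N3, and the molecule is an isomer of the reactant, also uncharged. N3 now bears the ethyl group, C5 and C6 on three single bonds, and N8 now bears its methyl group and a double bond to C5.

Counted from the reactant at its lowest located minimum; in this class one molecule passes through the saddle point; all at B3LYP-D3(BJ)/def2-SVP in the gas phase, the geometries and harmonic frequencies too. Zero-point energy is what a molecule's vibrations keep at absolute zero; a barrier takes in its change from starting point to saddle point. In electronic energy 27.7 kcal/mol, with zero-point energy 25.9 kcal/mol: this reaction's correction comes to -1.8 kcal/mol. In the 59 reactions counted for this class the median correction is -1.7 kcal/mol, four in five from -2.0 kcal/mol to -1.4 kcal/mol. Among these reactions a correction of -1.7 kcal/mol brought the electronic barrier to the one with zero-point energy, within a margin of 0.3 kcal/mol, in at least four cases in five. What the median correction gives here, 26.0 kcal/mol, misses the computed 25.9 kcal/mol by 0.1 kcal/mol: inside the margin.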